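Which bonds change in this step, you ask? Begin with the drawing, and keep your eye on the named atoms. `c1ccc2[nH]c(Nc3ccc([C:6](C4CC4)=[O:3])cc3)nc2c1.[RuH:1]<-1<-2<-3<-4<-5<-6([O]CC[NH:4]1C)<-[cH]1[c]2([cH]6[c]5([cH]4[c]31C)C)C>>c1ccc2[nH]c(Nc3ccc([C@H:6](C4CC4)[OH:3])cc3)nc2c1.[Ru:1]1<-2<-3<-4<-5<-6(<-[cH]7[c]2([cH]3[c]4(C)[cH]6[c]57C)C)[N:4](CC[O]1)C`. As the drawing has it, C6-H1 and O3-H4 form while Ru1-H1 and N4-H4 break. Taken together, those changes give the step its name. As drawn, the step is a transfer of two hydrogens, one from ruthenium and one from nitrogen, to a carbonyl group. The two drawn molecules lie together as a single complex at the start and at the end. A neural network potential named OrbMol v2 supplied both geometries and energies.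

Now read the metal in the drawing. Arrows mark atoms through which ligands lend electrons to the metal, and arrows from neighbouring carbons stand for one side-on hold. In the starting complex Ru1 carries mesitylene and an amino alkoxide. The mesitylene is the ring carrying methyl groups. The alkoxide oxygen and N4 are tied together by an ethylene chain, and that chain closes a chelate ring with Ru1. N4 also carries a methyl group and H4, and H1 is bonded to Ru1. That gives the metal a hydride and the nitrogen a proton, the pair that moves. On the other partner, the ketone carbon C6 is bonded to O3, to a cyclopropyl ring and to an aryl ring, and that aryl ring is joined through an amino group to a benzimidazole.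

The drawing gives only the two ends, and it leaves questions open. Do the hydride and the proton travel in step, or does one run ahead? Is the alcohol reached in one stretch, or does the path pause on the way? The hydride still bridges metal and carbon at the transition state, nearer to carbon, while the proton is on the move. The path runs through to the alcohol, and it is less sure that no ion pair, with the hydride alone moved, lies on the way behind a saddle point of its own.

What of the shape at the outset and at the finish? Bond lengths at the start and the end are left out, as too few were checked. Take the hydride first. At the top C6-H1 measures 1.21 Å, and Ru1-H1 comes to 1.98 Å at the top. Then the proton. At the top N4-H4 stands at 1.14 Å, and at the top O3-H4 is 1.38 Å. Each hydrogen also has an angle between its partners. At the top the angle Ru1-H1-C6 comes to 154°, and the angle N4-H4-O3 measures 173° at the top. The bonds that stay complete the picture. O3-C6 stands at 1.33 Å at the top, and Ru1-N4 is 2.11 Å at the top.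

Now the energies. OrbMol v2 imitates ωB97M-V/def2-TZVPD, and a small network taught at that level on like steps corrected the electronic energies. Electronic energies hold no zero-point energy, while a hydrogen moves in this step. The scale is gas-phase electronic energy, from the starting form. The step takes a climb of 16.2 kcal/mol to the saddle point. Just one starting arrangement and conformer of the partners was followed. The second minimum sits 4.3 kcal/mol above the first. That leaves 11.9 kcal/mol for the reverse step. Finally, keep the frame in view. This is a single step of the cycle, from a complex treated as already formed.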